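`COC(=O)[C:3](C)=[N+:6]=[N-:5].CN(C)[C:4]#[N:2]`

I start with the ring of the reacting atoms at the saddle point: five atoms, C3, N6, N5, N2 and C4. The reaction as drawn is `COC(=O)[C:3](C)=[N+:6]=[N-:5].CN(C)[C:4]#[N:2]>>COC(=O)[C@@:3]1(C)[N:6]=[N:5][N:2]=[C:4]1N(C)C`. As drawn, from left to right, this step is a 1,3-dipolar cycloaddition of a diazo compound to a cyano group.

Now I read the structures. C3 carries the ester group and a methyl group. It is bonded to N6, and N6 is bonded to the terminal N5. C4 carries the dimethylamino group and is triply bonded to N2. Two bonds form: C3-C4 and N5-N2. With both in place, a ring closes. C3-N6 is drawn double in the reactant and single in the product. C4-N2 is drawn triple in the reactant and double in the product.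

I have one set of geometries to work with. The saddle point and the minima on both sides were optimised at B3LYP-D3(BJ)/def2-SVP, and every other level is a single point on those structures. Two questions are open. What does each of the other levels do to the barrier? How high does the barrier stand at each level? Here the level is B3LYP-D3(BJ)/def2-SVP in the gas phase, energies are told in electronic energy and a barrier is measured from the separated molecules, save where something else is named.

I take the shifts one level at a time. I begin with M06-2X/6-31G(d). With B3LYP-D3(BJ)/def2-SVP as the reference, M06-2X/6-31G(d)//B3LYP-D3(BJ)/def2-SVP gives a barrier, counted from the separated molecules, that is 2.1 kcal/mol higher, in electronic energy in the gas phase.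

Next I keep the basis set of the geometry's own level and change the method, which brings me to PBE0-D3(BJ)/def2-SVP. With B3LYP-D3(BJ)/def2-SVP as the reference, PBE0-D3(BJ)/def2-SVP//B3LYP-D3(BJ)/def2-SVP moves the barrier, counted from the separated molecules, by no more than 0.4 kcal/mol, in electronic energy in the gas phase: the two values count as about the same.

Then I hold that method and change the basis set, which brings me to PBE0-D3(BJ)/def2-TZVP. With B3LYP-D3(BJ)/def2-SVP as the reference, PBE0-D3(BJ)/def2-TZVP//B3LYP-D3(BJ)/def2-SVP gives a barrier, counted from the separated molecules, that is 2.3 kcal/mol higher, in electronic energy in the gas phase.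

Now I turn to the barriers themselves, in the same order of levels. In the calculation, on the geometries optimised at B3LYP-D3(BJ)/def2-SVP, the saddle point's and those of the minima on both sides, the barrier in electronic energy above the separated molecules in the gas phase comes to 21.7 kcal/mol at B3LYP-D3(BJ)/def2-SVP, 23.8 kcal/mol at M06-2X/6-31G(d), 21.3 kcal/mol at PBE0-D3(BJ)/def2-SVP and 24.0 kcal/mol at PBE0-D3(BJ)/def2-TZVP.

One question remains: what separates the two ends of the step, the reactants and the ring product? I go through the levels in the same order. The calculation puts the step at a -16.9 kcal/mol reaction energy at B3LYP-D3(BJ)/def2-SVP in the gas phase, in electronic energy, between the separate, relaxed molecules of the two sides. Beside it I write a -21.1 kcal/mol reaction energy at M06-2X/6-31G(d)//B3LYP-D3(BJ)/def2-SVP in the gas phase, in electronic energy, between the separate, relaxed molecules of the two sides. Then comes a -25.1 kcal/mol reaction energy at PBE0-D3(BJ)/def2-SVP//B3LYP-D3(BJ)/def2-SVP in the gas phase, in electronic energy, between the separate, relaxed molecules of the two sides. My last entry is a -21.3 kcal/mol reaction energy at PBE0-D3(BJ)/def2-TZVP//B3LYP-D3(BJ)/def2-SVP in the gas phase, in electronic energy, between the separate, relaxed molecules of the two sides.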